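The atoms among which the bonds change lie in a ring of four atoms, and that ring is drawn in the reactant `[H]/N=C1/[C-:7](C)[C@@:4](N)(O)[N+:5]1=C`. Going round it from C4, one meets N5, then the ring carbon that carries the exocyclic imine, then C7, and C7 is joined to C4 again. C4 bears an amino group and a hydroxyl group. N5 carries a formal positive charge and a double bond to a methylene group outside the ring. C7 carries a methyl group and a formal negative charge.

What has to happen to reach the product `[H]/N=C(/[C:7](C)=[C:4](\N)O)[N:5]=C`? The ring is open there. C4-N5 breaks, and with it both formal charges vanish from the drawing. C4-C7 rises to a double bond, so that C4 with its amino and hydroxyl groups ends as one terminus of an alkene. N5 keeps its methylene group and its link to the imine carbon.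

Three questions are open. How does the opening run along its path? Where on that path does the transition state lie? And how high is the barrier?

A word on the measures comes in front of the path. For the bonds, bond orders are Wiberg bond orders in the IAO basis. For the energies, barriers are counted from the minimum at the reactant end of the path; unless something else is named they are given in electronic energy, in the gas phase, at B3LYP-D3(BJ)/def2-SVP.

How many stages does the opening have? The calculation gives a plain answer: the path has a single stage.

The place to begin is the reactant end, and the thing to look at is the ring bond between C4 and the charged nitrogen. The calculation finds that at 3% of the stretch of the path in which the bonds change the electronic energy at B3LYP-D3(BJ)/def2-SVP in the gas phase is 3.3 kcal/mol above the minimum at the reactant end of the path, with C4-N5 at 1.57 Å (bond order 0.79).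

Where does the energy reach its top? According to the calculation, the transition state comes at 35% of the stretch of the path in which the bonds change. On the other scale, judged by how far the bond changes have come, the transition state is central.

How far has the ring bond come by then? The calculation puts the mark as follows: C4-N5 is half changed at 40% of the stretch of the path in which the bonds change.

Next to look at is a place on the product side of the saddle point, again with the distance between C4 and N5 in view. There the calculation finds that at 49% of the stretch of the path in which the bonds change the electronic energy at B3LYP-D3(BJ)/def2-SVP in the gas phase is 6.2 kcal/mol above the minimum at the reactant end of the path, with C4-N5 at 2.00 Å (bond order 0.31).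

What remains is the height of the barrier. The path's own value is a 7.8 kcal/mol barrier in electronic energy above the minimum at the reactant end of the path at B3LYP-D3(BJ)/def2-SVP in the gas phase. On the same geometries the second method gives an 8.8 kcal/mol barrier in electronic energy above the minimum at the reactant end of the path at ωB97M-V/def2-TZVP//B3LYP-D3(BJ)/def2-SVP in the gas phase.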